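Take the drawings before anything else, and trust only what can be counted off them. `O=C1O[CH2:2][C@@H:3]1[NH2:12]>>[O-]C(O[CH3:2])=[C+:3][NH2:12]` is the first reaction; `N[C:1]1=[N:8][N:6]=[C:10](O)[CH2:4]1>>[NH2+]=[C-:1]/[N:8]=[N:6]/[C:10](O)=[CH2:4]` is the second reaction.

Begin with what goes into the first reaction. The reactant `O=C1O[CH2:2][C@@H:3]1[NH2:12]` is a ring of four atoms, a lactone. Going round it, there is the carbonyl carbon, the ring oxygen beside it, the methylene carbon C2, and then C3, which is joined back to the carbonyl carbon. C3 carries two things outside the ring: the hydrogen H3 and the amino group with its nitrogen N12. Count the bonds to hydrogen while the drawing is at hand: two on N12, two on C2, one on C3, five in all.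

Now the changes. Two bonds break and one forms. C3-C2 breaks, and with it the ring is open. C3-H3 breaks and C2-H3 forms: H3 passes from C3 to the carbon that was its ring neighbour. At the saddle point C2, C3 and H3 form a ring of three, and N12 stands outside it. The product `[O-]C(O[CH3:2])=[C+:3][NH2:12]` is an open chain. C2 now bears three hydrogens and hangs on the ester oxygen, a methoxy group that was absent at the start. C3 is left with two neighbours, N12 and the former carbonyl carbon. It is drawn with a double bond to that carbon and with a positive formal charge, and the former carbonyl oxygen is drawn with a negative one. How much must be paid to carry H3 across and open the ring?

The level is ωB97M-V/def2-TZVP on geometries from B3LYP-D3(BJ)/def2-SVP in the gas phase throughout; each barrier is counted from the minimum at the reactant end of the path. Zero-point and thermal terms come from a frequency calculation at B3LYP-D3(BJ)/def2-SVP, at 298.15 K. From electronic energy to free energy, the first reaction's barrier in kcal/mol reads 59.2 (electronic energy), 55.5 (zero-point energy added), 55.5 (enthalpy), 55.4 (free energy, harmonic, 1 atm), 55.4 (free energy, low modes after Grimme, 1 M).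

Now the second reaction. The reactant `N[C:1]1=[N:8][N:6]=[C:10](O)[CH2:4]1` is a ring of five atoms. Going round it: C1, N8, N6, C10, C4, and back to C1. C1 bears an amino group and is drawn with a double bond to N8. C10 bears a hydroxyl group and is drawn with a double bond to N6. The two nitrogens are joined by a single bond, and C4 is a methylene carbon between C1 and C10. Count the bonds to hydrogen off this drawing as well: two on the amino nitrogen, one on the hydroxyl oxygen, two on C4, five in all.

No bond forms here; a single bond, C4-C1, breaks. What remains is a shift of the drawn double bonds along the chain: C4-C10 rises to a double bond, C10-N6 drops to a single bond, N6-N8 rises to a double bond, N8-C1 drops to a single bond. The reacting atoms form a ring of five at the saddle point. Every hydrogen stays on the atom that held it. The product `[NH2+]=[C-:1]/[N:8]=[N:6]/[C:10](O)=[CH2:4]` is an open chain. It starts with a methylene end at C4, doubly bonded to C10, which keeps its hydroxyl group. Then come the two nitrogens with a double bond between them. Then comes C1, drawn with a negative formal charge and a double bond to the outer nitrogen, which is drawn with a positive one.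

The barrier of the second reaction, kind by kind, in kcal/mol: 59.2 (electronic energy), 57.1 (with zero-point energy), 57.2 (enthalpy), 56.9 (free energy, harmonic, 1 atm), 56.9 (free energy, low modes after Grimme, 1 M). A move of the standard state from 1 atm to 1 M changes neither free-energy barrier: one species goes in and one saddle point comes out in each reaction. Apart from the standard state, the last step moves the first reaction's barrier by 0.0 and the second's by 0.0 kcal/mol: the low modes' treatment after Grimme.

Put the drawings next to each other. Both reactants are small rings that hold nitrogen or oxygen, both carry an amino group, and both open at a carbon-carbon bond to give a chain drawn with separated formal charges. The unlikeness is plain too. One ring has four atoms with an ester in it, the other five atoms with two nitrogens in it. One product shows a methoxy group that its reactant lacked; the other keeps its hydroxyl group and its methylene and shows a new arrangement of double bonds. On the hydrogens the drawings say this much: in the first reaction a hydrogen is among the atoms whose bonds form or break, in the second reaction none is; both start from one molecule and end as one.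

For the lactone that passes a hydrogen along and the five-ring that merely opens, zero-point energy shifts the first reaction's barrier by -3.7 and the second reaction's by -2.1 kcal/mol; 1.6 kcal/mol lies between the two steps, and the lower one is the first reaction's. C3-H3 is the bond to hydrogen that breaks, and above 2,500 cm-1 the first reaction has five modes in the reactant and four at the saddle point, the second five and five; in both the first count equals the number of bonds to hydrogen atoms. Which motions carry the weight, those of the five bonds to hydrogen or the rest? In the calculation the modes above 2,500 cm-1 move the first reaction's barrier by -4.3 and the second's by +0.3 kcal/mol: the first reaction's part is the lower by 4.6 kcal/mol; all other modes together move the first's by +0.6 and the second's by -2.4 kcal/mol. With a hydrogen migrating in one drawing of the pair alone, the zero-point step is the lower where a hydrogen is among the atoms whose bonds form or break, as in 79 of 100 pairs of this kind. In the first reaction the bond to hydrogen that is being broken has lost its stiff stretch at the saddle point: that motion has become the way over the barrier; half a quantum of a stretch near 3,000 cm-1, some 4 kcal/mol, is no longer there to be paid. Beside its kin the lactone opening finds its place: -3.7 kcal/mol is the first reaction's zero-point step; the 830 reactions from one molecule, where a hydrogen goes from carbon to carbon, have a median of -3.7, with the first tenth at -5.2 and the last at -2.7 kcal/mol: it lies between the two tenths. Likewise for the five-ring opening, among the 206 reactions from one molecule with no hydrogen among the atoms whose bonds form or break, whose changing bonds close a ring of five, the zero-point step has a median of -2.5 and its first and last tenth at -4.4 and -0.4 kcal/mol: the second reaction's, -2.1 kcal/mol, lies between these two tenths. Hydrogen shift and plain ring opening, side by side to the end: the two barriers, within 1.0 kcal/mol of each other in electronic energy, lie 1.5 kcal/mol apart in free energy (low modes after Grimme, 1 M), the second reaction's the higher.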